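Take the bonds that have to be made and broken in `CC(C)C[C:3](=O)[O:5]/[C:9](C)=[N:4]/C>>CC(C)C[C:3](=O)[N:4](C)[C:9](C)=[O:5]`: N4-C3 forms and O5-C3 breaks. Now read the left side with me, atom by atom. What is C3 bonded to? You find three partners: a doubly bonded oxygen, the isobutyl group and O5. O5 is joined to C9 as well, so it links two carbons. And C9? It carries a methyl group, O5 and a double bond to N4, and N4 carries a methyl group of its own. Write the reacting atoms as a chain and you get C3, O5, C9, N4, with C3 at one end and N4 at the other.

What has to happen along that chain? The acyl group on C3 has to pass from one end to the other. Look at the right side and you see where it lands: N4 is bonded to three carbons there, namely C3, C9 and its methyl carbon. What becomes of O5? On the right side it is bonded to C9 alone, and C9-O5 rises to a double bond. C9-N4 drops to a single bond. Count the double bonds to heteroatoms and you have one to oxygen and one to nitrogen on the left, and two to oxygen on the right. Nothing enters and nothing leaves, so you are looking at one molecule rearranging its own atoms, and the nitrogen ends up carrying two acyl groups.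

Energies are electronic, at B3LYP-D3(BJ)/def2-SVP; the barrier is counted from the minimum at the reactant end of the path; each number in a solvent rests on single points at the gas-phase geometries and is set against the gas phase; 0.5 kcal/mol or less counts as about the same. For the passage of the acyl group from O5 to N4, the calculation finds a barrier of 16.3 kcal/mol in the gas phase. The conductor-like model lowers the barrier by 1.3 kcal/mol in acetonitrile and lowers it by 0.7 kcal/mol in toluene. SMD lowers the barrier by 1.4 kcal/mol in acetonitrile and lowers it by 1.1 kcal/mol in toluene. For each solvent the two continuum models, the conductor-like one and SMD, give barriers within 0.5 kcal/mol of each other. By charge is meant the IAO charge. The labelled atoms are the acyl carbon C3, the bridging oxygen O5, the methyl-bearing nitrogen N4 and the carbon C9 between O5 and N4; at them N4-C3 forms, O5-C3 breaks, C9-O5 rises to a double bond and C9-N4 drops to a single bond. Signs aside, the labelled atoms bear about as much charge at the transition state as at the reactant end of the path. Take 100 steps computed alike whose labelled atoms bear about as much charge, signs aside, at the transition state: acetonitrile in the conductor-like model lowers the barrier in 54 of them, leaves it about the same in 33 and raises it in 13; this step is among the 54 with the lower barrier; in SMD acetonitrile lowers this step's barrier.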